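Notes on one fork, for later me. The starting structures are the same on both paths: `O=C=C(F)F` and `CCC#Cc1ccoc1`. What differs is the pairing of their carbons. In `O=[C:1]=[C:6](F)F`, C1 is the carbonyl carbon and C6 carries the two fluorines. In `CC[C:2]#[C:4]c1ccoc1`, C2 carries the ethyl group and C4 carries the furan ring. Both ends of the triple bond have to find a partner, and there are two ways to do that.

The heavier-group carbon to carbonyl carbon path is drawn as `O=[C:1]=[C:6](F)F.CC[C:2]#[C:4]c1ccoc1>>CC[C:2]1=[C:4](c2ccoc2)[C:1](=O)[C:6]1(F)F`. Here C1-C4 forms and C6-C2 forms, and the product is `CCC1=C(c2ccoc2)C(=O)C1(F)F`. The carbonyl carbon ends up next to the furan-bearing carbon, and the carbon with the fluorines next to the ethyl-bearing carbon.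

The lighter-group carbon to carbonyl carbon path is drawn as `O=[C:1]=[C:6](F)F.CC[C:2]#[C:4]c1ccoc1>>CC[C:2]1=[C:4](c2ccoc2)[C:6](F)(F)[C:1]1=O`. Here C1-C2 forms and C6-C4 forms, and the product is `CCC1=C(c2ccoc2)C(F)(F)C1=O`. The neighbours are swapped: the carbonyl carbon sits beside the ethyl-bearing carbon, and the carbon with the fluorines beside the furan-bearing carbon.

Each product is a four-membered ring, and the two have the same atoms. On both paths C6-C1 drops to a single bond. C2-C4 is drawn triple in the starting alkyne and double in the ring.

Open questions. How far apart are the reacting carbons at each transition state? How high is each barrier? Once the two are side by side, what distinguishes the two transition states?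

Start with the pairing of C1 with C4. The optimised structure has lengths of 2.73 Å for C6-C2 and 1.93 Å for C1-C4 at the transition state of the heavier-group carbon to carbonyl carbon path.

Now swap the alkyne ends. The calculation finds lengths of 2.86 Å for C6-C4 and 2.04 Å for C1-C2 at the transition state of the lighter-group carbon to carbonyl carbon path.

On to the energies. The level is ωB97M-V/def2-TZVP//B3LYP-D3(BJ)/def2-SVP in the gas phase, the energies are given in electronic energy and a barrier is counted from the separated molecules, unless something else is named. How high are the two barriers? Going from the lighter-group carbon to carbonyl carbon path to the heavier-group carbon to carbonyl carbon path raises the barrier in electronic energy above the separated molecules at ωB97M-V/def2-TZVP//B3LYP-D3(BJ)/def2-SVP in the gas phase by 1.2 kcal/mol, from 2.6 kcal/mol to 3.8 kcal/mol. Set side by side, the lighter-group carbon to carbonyl carbon path is favoured over the heavier-group carbon to carbonyl carbon path, of the paths computed.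

What do the two four-membered products come to? The reaction energy in electronic energy between the separate, relaxed molecules of the two sides at ωB97M-V/def2-TZVP//B3LYP-D3(BJ)/def2-SVP in the gas phase on the lighter-group carbon to carbonyl carbon path, -76.9 kcal/mol, and that on the heavier-group carbon to carbonyl carbon path, -76.8 kcal/mol, are about the same.

Back to the transition states, one question at a time. A definition to keep straight: by bond order is meant the Wiberg bond order in the IAO basis, by charge the IAO charge, at B3LYP-D3(BJ)/def2-SVP. Where do the saddle points lie on their paths? The transition state is early in both paths.

Which new bond has come further on each path? Taking the pairing of C1 with C4 again, at the transition state of the heavier-group carbon to carbonyl carbon path, C6-C2 is less advanced than C1-C4. In distances, C1-C4 at the transition state of the heavier-group carbon to carbonyl carbon path, 1.93 Å, is shorter than C6-C2, 2.73 Å. Over to the swapped pairing: at the transition state of the lighter-group carbon to carbonyl carbon path, C1-C2 is further along than C6-C4. Its distances read the same way round by label type, the carbonyl carbon's bond against the bond to C6: C1-C2 at the transition state of the lighter-group carbon to carbonyl carbon path, 2.04 Å, is shorter than C6-C4, 2.86 Å.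

Charges next, beginning with the two carbons of the starting cumulated unit: the two paths are about the same in the charge on C6 and the charge on C1, all at the transition state. The spread to look at sits on the alkyne carbons. With C1 bonding to C4, the computed charges are -0.01 e on C4 at the transition state of the heavier-group carbon to carbonyl carbon path and 0.06 e on C2. With C1 bonding to C2, they are -0.01 e on C2 at the transition state of the lighter-group carbon to carbonyl carbon path and 0.01 e on C4.

One thing remains to put beside the barrier gap, the same pair of barriers at the geometry's own level: the barrier in electronic energy above the separated molecules at B3LYP-D3(BJ)/def2-SVP in the gas phase on the heavier-group carbon to carbonyl carbon path, -0.2 kcal/mol, is higher than that on the lighter-group carbon to carbonyl carbon path, -2.4 kcal/mol.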